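Which bonds change in this step, how high is its barrier, and what margin belongs on a further step of its class? As drawn, `C([NH:8][CH:7]=[O:9])[CH2:6][OH:4]>>C([NH:8][CH2:7][OH:9])[CH:6]=[O:4]` starts from an open chain of two methylene carbons. C6 at one end of that chain bears the hydroxyl group, O4 with H4, and H6 is one of its two hydrogens. The other methylene carbon is bonded to N8, an amide nitrogen with one hydrogen, and N8 bears the formyl group: C7 with its own hydrogen, doubly bonded to O9. A carbon-hydrogen bond forms, a hydrogen-oxygen bond forms, a carbon-hydrogen bond breaks, a hydrogen-oxygen bond breaks, a carbon-oxygen single bond becomes a double bond and a carbon-oxygen double bond becomes a single bond: this pattern the step shares with the other members of its class, steps that start from one molecule, all from two public data sets, all recomputed at one level. For the class it counts which bonds change and which of them share an atom, nothing else in the molecule; no member has more than 10 non-hydrogen atoms. C6-H6 breaks and C7-H6 forms. O4-H4 breaks and O9-H4 forms. O4-C6 rises to a double bond, and C7-O9 drops to a single bond. At the saddle point, six of the seven named atoms form a ring, made up of C6, H6, C7, O9, H4 and O4, with N8 outside it. New in the product `[O:4]=[CH:6]C[NH:8][CH2:7][OH:9]` are an aldehyde group at C6, which keeps one hydrogen, and a hydroxyl group on C7, which now bears two hydrogens beside N8 and O9. The two barriers are taken from the minimum at the reactant end of the path; one level serves throughout, B3LYP-D3(BJ)/def2-SVP in the gas phase, for geometries and harmonic frequencies too; in this class one molecule passes through the saddle point. At absolute zero the vibrations still hold energy, the zero-point energy; its change up to the saddle point corrects the electronic barrier. With zero-point energy the barrier of this step reads 56.6 kcal/mol, in electronic energy 61.3 kcal/mol: they differ by the correction, -4.7 kcal/mol. 76 steps counted for the class: a median correction of -4.2 kcal/mol, four in five between -5.1 kcal/mol and -3.3 kcal/mol; this step's correction lies inside that range. Taking 4.2 kcal/mol off the electronic barrier of each of these steps gave the one with zero-point energy to within 0.9 kcal/mol in at least four cases in five: the margin to keep. 61.3 kcal/mol less 4.2 kcal/mol leaves 57.1 kcal/mol; computed: 56.6 kcal/mol; the gap, 0.5 kcal/mol, lies inside the margin.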